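`Br[C:4]#[N+:8][O-:9].CC/[CH:3]=[CH:2]/C=O`

I start with the ring in which the bonds change. At the saddle point the reacting atoms C4, N8, O9, C3 and C2 form a ring of five atoms, and the aldehyde carbonyl group is s-trans to the reacting C2-C3 double bond. One partner is `Br[C:4]#[N+:8][O-:9]`. It carries bromine on C4, a formal plus on N8 and a formal minus on O9. The other partner is `CC/[CH:3]=[CH:2]/C=O`. It has an ethyl group on C3 and an aldehyde group on C2.

Now I go through the bonds. C4-C2 forms. O9-C3 forms. That makes two new bonds. C4-N8 is drawn triple at the start and double in the product. C2-C3 drops to a single bond. I write the product as `CC[C@@H:3]1[O:9][N:8]=[C:4](Br)[C@H:2]1C=O`. Bromine stays on C4, the aldehyde group stays on C2, the ethyl group stays on C3.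

The structures are settled. Now I need energies, and I fix the convention once: the level is B3LYP-D3(BJ)/def2-SVP in the gas phase and the energies are given in electronic energy, unless something else is named; a barrier is counted from the separated molecules. The saddle point and the minima on both sides were optimised there. Every other level is a single point on those structures.

What does each other level do to the barrier? Which way, and by how much? I take them in turn. I begin with the level that keeps the hybrid and leaves out the dispersion term: going from B3LYP-D3(BJ)/def2-SVP to B3LYP/6-31G(d)//B3LYP-D3(BJ)/def2-SVP, in electronic energy in the gas phase, raises the barrier, counted from the separated molecules, by 4.3 kcal/mol. With the dispersion term back in, going from B3LYP-D3(BJ)/def2-SVP to B3LYP-D3(BJ)/6-31G(d)//B3LYP-D3(BJ)/def2-SVP, in electronic energy in the gas phase, lowers the barrier, counted from the separated molecules, by 2.8 kcal/mol. Next comes the triple-zeta basis: going from B3LYP-D3(BJ)/def2-SVP to B3LYP-D3(BJ)/def2-TZVP//B3LYP-D3(BJ)/def2-SVP, in electronic energy in the gas phase, raises the barrier, counted from the separated molecules, by 1.8 kcal/mol. The remaining level is the Minnesota one: going from B3LYP-D3(BJ)/def2-SVP to M06-2X/6-31G(d)//B3LYP-D3(BJ)/def2-SVP, in electronic energy in the gas phase, raises the barrier, counted from the separated molecules, by 3.1 kcal/mol.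

Those are the shifts. How high is the barrier itself at each level? I keep the same order, and the calculation answers that keeping the structures of the saddle point and of the minima on both sides as B3LYP-D3(BJ)/def2-SVP gave them, the barrier in electronic energy above the separated molecules in the gas phase is 4.8 kcal/mol at B3LYP-D3(BJ)/def2-SVP, 9.1 kcal/mol at B3LYP/6-31G(d), 2.0 kcal/mol at B3LYP-D3(BJ)/6-31G(d), 6.6 kcal/mol at B3LYP-D3(BJ)/def2-TZVP and 7.9 kcal/mol at M06-2X/6-31G(d).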